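Look at the drawing first, and keep your eye on the groups around the reacting atoms: `C[Si](C)(C)[c:3]1[cH:6][cH:7]o[cH:1]1.FC(F)[CH:2]=[O:9]>>C[Si](C)(C)[C:3]1=[CH:6][C@@H:7]2O[C@H:1]1[O:9][C@H:2]2C(F)F`. Start with the furan `C[Si](C)(C)[c:3]1[cH:6][cH:7]o[cH:1]1`. C1 and C7 are the two ring carbons bonded to the ring oxygen. C3 sits next to C1 and carries the trimethylsilyl group, and C6 stands between C3 and C7 with a hydrogen on it. Now the partner, `[O:9]=[CH:2]C(F)F`. Its C2 carries a hydrogen and the difluoromethyl group, and it is double-bonded to the oxygen O9.

What has to happen? Two bonds form, C7-C2 and C1-O9, and the reacting atoms make a ring of six atoms at the transition state. C2-O9 drops to a single bond, C6-C3 rises to a double bond, and C7-C6 and C3-C1 each drop to a single bond. You can check all that on the product, `C[Si](C)(C)[C:3]1=[CH:6][C@@H:7]2O[C@H:1]1[O:9][C@H:2]2C(F)F`. There C3 still has its group and is double-bonded to C6, C1 is bonded to two oxygens, and C7 is joined to C2.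

What differs from member to member? Only the group on C3. Beside the trimethylsilyl furan you have the methoxy furan `CO[c:3]1[cH:6][cH:7]o[cH:1]1`, the bromo furan `Br[c:3]1[cH:6][cH:7]o[cH:1]1` and the phenyl furan `c1ccc(-[c:3]2[cH:6][cH:7]o[cH:1]2)cc1`. Where does that group stand relative to the reacting atoms? C3 forms neither new bond, yet it is bonded directly to C1, the carbon that takes up O9, and C7 lies beyond C6 on the other side. Sort the groups by the atom they put on C3. The methoxy group puts an oxygen there and the bromo member a bromine, while the phenyl group puts a carbon of a second ring there and the trimethylsilyl group a silicon. In all four, C7 takes up C2 and C1 takes up O9.

What should you expect from the drawings alone? The forecaster reasoned that the furan would supply the electrons to the aldehyde. The forecaster expected that the methoxy group would donate its lone pair into the diene and give the lowest barrier. The forecaster argued that the phenyl group would delocalize positive character at C3 and come next, but the premise is mistaken: attack of C7 on C2 puts that character on C6, C1 and the ring oxygen, not on C3. The forecaster judged that the trimethylsilyl group would be only a weak donor and rank third. The forecaster thought that the bromine atom would drain electron density from the diene and give the highest barrier.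

How high are the barriers, then? The setting, unless another is named: electronic energy, ωB97M-V/def2-TZVP//B3LYP-D3(BJ)/def2-SVP, the gas phase, with a barrier measured from the separated molecules. The blind forecast that the barriers would rise in the order the methoxy member, the phenyl member, the trimethylsilyl member and the bromo member holds as far as the calculation tells them apart: in rising order of the barrier in electronic energy above the separated molecules at ωB97M-V/def2-TZVP//B3LYP-D3(BJ)/def2-SVP in the gas phase: the phenyl member, 16.3 kcal/mol, and the trimethylsilyl member, 16.8 kcal/mol, and the methoxy member, 17.3 kcal/mol, about the same; the bromo member, 18.5 kcal/mol. Across those four the calculation finds a range of 2.2 kcal/mol between the lowest and the highest value of the barrier in electronic energy above the separated molecules at ωB97M-V/def2-TZVP//B3LYP-D3(BJ)/def2-SVP in the gas phase in the series. For comparison, there is also a range of 2.3 kcal/mol between the lowest and the highest value of the barrier in electronic energy above the separated molecules at B3LYP-D3(BJ)/def2-SVP in the gas phase in the series.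

Does the reaction energy change from member to member? Start with a reaction energy of -6.1 kcal/mol in electronic energy between the separate, relaxed molecules of the two sides at ωB97M-V/def2-TZVP//B3LYP-D3(BJ)/def2-SVP in the gas phase for the trimethylsilyl member. Next comes a reaction energy of -11.2 kcal/mol in electronic energy between the separate, relaxed molecules of the two sides at ωB97M-V/def2-TZVP//B3LYP-D3(BJ)/def2-SVP in the gas phase for the methoxy member. Then take a reaction energy of -6.8 kcal/mol in electronic energy between the separate, relaxed molecules of the two sides at ωB97M-V/def2-TZVP//B3LYP-D3(BJ)/def2-SVP in the gas phase for the bromo member. The fourth entry is a reaction energy of -7.4 kcal/mol in electronic energy between the separate, relaxed molecules of the two sides at ωB97M-V/def2-TZVP//B3LYP-D3(BJ)/def2-SVP in the gas phase for the phenyl member.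

Now go to the saddle points themselves. The bond orders are of Wiberg's kind, in the IAO basis, at B3LYP-D3(BJ)/def2-SVP. The transition state is central in all four members. How far have the forming bonds come? On average the two forming bonds stand at 51% of their change in bond order at the transition state of the trimethylsilyl member, and on average the two forming bonds stand at 50% of their change in bond order at the transition state of the methoxy member. On average the two forming bonds stand at 49% of their change in bond order at the transition state of the bromo member, and on average the two forming bonds stand at 49% of their change in bond order at the transition state of the phenyl member.

And the distances between the atoms that are bonding? The optimised structures have 1.84 Å for C7-C2 and 2.05 Å for C1-O9 at the transition state of the trimethylsilyl member, along with 1.86 Å for C7-C2 and 2.07 Å for C1-O9 at the transition state of the methoxy member. Beside these stand 1.89 Å for C7-C2 and 2.04 Å for C1-O9 at the transition state of the bromo member and 1.88 Å for C7-C2 and 2.04 Å for C1-O9 at the transition state of the phenyl member.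

How evenly do the two bonds change? The calculation has a synchronicity of 0.75 at the transition state of the trimethylsilyl member and a synchronicity of 0.74 at the transition state of the methoxy member. For the other two you get a synchronicity of 0.78 at the transition state of the bromo member and a synchronicity of 0.77 at the transition state of the phenyl member. Bond by bond, C7-C2 is further along than C1-O9 at the transition state of the trimethylsilyl member. At the transition state of the methoxy member, C7-C2 is further along than C1-O9, and C7-C2 is further along than C1-O9 at the transition state of the bromo member.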